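Looking at `C/[CH:9]=[CH:3]/[CH:8]=[CH2:7].Fc1ccc(C[CH:2]=[O:6])cc1>>C[C@H:9]1[CH:3]=[CH:8][CH2:7][O:6][C@H:2]1Cc1ccc(F)cc1`, the forecaster thought of a single event closing an oxygen-containing ring.

As drawn, from left to right, this step is a hetero-Diels-Alder reaction of a diene with a heterodienophile.

Partner A is `[CH2:7]=[CH:8]/[CH:3]=[CH:9]/C`, which bears C3, C7, C8 and C9, and partner B is `[O:6]=[CH:2]Cc1ccc(F)cc1`, which bears C2 and O6.

Let us read the drawing slowly before we go on. C9 carries the methyl group, C7 is the methylene end of the chain, and C2 is the carbonyl carbon, which carries a benzyl group with fluorine on its ring. C9-C2 forms and C7-O6 forms, so a ring of six atoms closes in the product. We can walk that ring on the board: from C2 through O6 to C7, then on to C8, C3 and C9, and back to C2. In the drawn product, C3-C8 rises to a double bond, while C9-C3, C8-C7 and C2-O6 each drop to a single bond.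

Now we retrace the forecaster's argument. The forecaster reasoned that the methyl group would make C9 the more nucleophilic terminus of the diene, a premise that is probably mistaken, since such a methyl usually makes the far terminus, C7, the more nucleophilic one. From that premise it reasoned that C9 would attack the electrophilic carbon C2, and that this contact would develop sooner. The forecaster argued that O6 would trail on its way to the unsubstituted terminus C7. It concluded that C9-C2 should be clearly shorter than C7-O6 at the saddle point.

The forecaster pictured one forming bond advanced and the other still long. It concluded that the saddle point would sit roughly midway along the path.

For the height of the barrier, the forecaster judged the aldehyde unactivated, with only an alkyl group on it and no catalyst at hand. It reasoned that nothing would ease the electronic barrier. It argued that a bimolecular gas-phase step would add an entropic penalty for lost translational and rotational freedom. The forecaster inferred one figure for the free-energy barrier from those two costs.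

We now turn to the computed structure of the saddle point. How long are the two forming bonds there? The carbon-carbon contact comes out with C9-C2 measuring 2.05 Å at the transition state.

The forecast of 2.05 Å for C9-C2 was exactly right, which counts as a hit.

Across the ring, the carbon-oxygen contact appears as C7-O6 measuring 2.01 Å.

The forecast of 2.35 Å for C7-O6 was 0.34 Å too long.

To give those distances a scale, we go to the end of the path, where we find C9-C2 measuring 1.55 Å at the product end of the path and C7-O6 measuring 1.42 Å.

How far have the bonds come at the saddle point? We need a convention on the board for this: the charges are IAO charges and the bond orders are of Wiberg's kind, in the IAO basis, at B3LYP-D3(BJ)/def2-SVP. In the new sigma bonds we find C9-C2 with a bond order of 0.47 at the transition state and C7-O6 with a bond order of 0.37. C9-C2 has covered 49% of the way to its product bond order, and C7-O6 has covered 39% of the way to its product bond order. Taking the pair, the two forming bonds have made 44% of their change in bond order on average, and the optimised structure has a synchronicity of 0.88 at the transition state.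

On the place of the saddle point along the path, the blind forecast that the transition state would be central holds: the saddle point is central.

The remaining bonds of the ring deserve a look as well. Along the old diene chain, the same structure has C3-C8 with a bond order of 1.43 at the transition state, C9-C3 with a bond order of 1.38 and C8-C7 with a bond order of 1.46. The old carbonyl group has C2-O6 with a bond order of 1.42.

Next we follow the electrons between the two molecules. Partner A has given up 0.22 e of charge at the transition state, and partner B has taken up 0.22 e of charge at the transition state. On the frontier orbitals, the gap from the HOMO of partner A to the LUMO of partner B at B3LYP-D3(BJ)/def2-SVP, 5.3 eV, is smaller than the gap from the HOMO of partner B to the LUMO of partner A at B3LYP-D3(BJ)/def2-SVP, 5.9 eV.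

What remains is the cost of reaching this structure, and here we fix our terms: energies are given in free energy (low modes after Grimme, 1 atm) at ωB97M-V/def2-TZVP//B3LYP-D3(BJ)/def2-SVP in the gas phase and a barrier is counted from the separated molecules, unless something else is named. We can split the electronic climb into the price of bending each partner and the attraction between them. The 28.3 kcal/mol of electronic energy to distort partner A, the 15.9 kcal/mol of electronic energy to distort partner B and the electronic interaction energy of -26.2 kcal/mol between them add up to the barrier of 18.0 kcal/mol in electronic energy above the separated molecules at B3LYP-D3(BJ)/def2-SVP in the gas phase.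

Across the whole step, the two sides of the drawing differ by a reaction energy of -5.9 kcal/mol in free energy (low modes after Grimme, 1 atm) between the separate, relaxed molecules of the two sides at ωB97M-V/def2-TZVP//B3LYP-D3(BJ)/def2-SVP in the gas phase.

Then we come to the barrier itself: level after level on the same structures (the saddle point and the minima on both sides, from B3LYP-D3(BJ)/def2-SVP), the barrier in free energy (low modes after Grimme, 1 atm) above the separated molecules in the gas phase reads 35.4 kcal/mol at B3LYP-D3(BJ)/def2-SVP, 35.0 kcal/mol at B3LYP-D3(BJ)/6-31G(d), 40.6 kcal/mol at B3LYP-D3(BJ)/def2-TZVP, 38.6 kcal/mol at ωB97X-D/def2-SVP and 42.1 kcal/mol at ωB97M-V/def2-TZVP.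

The blind forecast of 40.0 kcal/mol for the barrier in free energy (low modes after Grimme, 1 atm) above the separated molecules at ωB97M-V/def2-TZVP//B3LYP-D3(BJ)/def2-SVP in the gas phase was 2.1 kcal/mol too low.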